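`CC(C)O[C@H:7]1[CH:3]=[CH:5][O:4]1`

In the reactant an isopropoxy group sits on C7, a ring carbon bonded to the ring oxygen O4 and to the alkene carbon C3: `CC(C)O[C@H:7]1[CH:3]=[CH:5][O:4]1>>CC(C)O/[CH:7]=[CH:3]/[CH:5]=[O:4]`. The step drawn here, read from left to right, is a four-electron ring opening of a 2H-oxete. The reactant holds a four-membered ring of C7, C3, C5 and O4, and C7 is its one saturated carbon. Four different substituents sit on C7: O4, the isopropoxy oxygen, C3 and one hydrogen. C7 is therefore a stereocentre, and the drawn structure gives its configuration. The ring double bond joins C3 and C5, each of which carries one hydrogen. C5 is bonded directly to O4, and C3 is bonded directly to C7. The isopropoxy group stands outside the ring: its oxygen links C7 to a carbon that carries two methyl groups and one hydrogen. That group stays on C7 on both sides of the arrow. Reactant and product are isomers, and neither carries a formal charge. One bond breaks: O4-C7 is lost, and the ring opens. In the same step O4-C5 rises to a double bond, C3-C7 rises to a double bond, and C5-C3 drops to a single bond. The product is an open chain with an aldehyde group at C5, where O4 is now the carbonyl oxygen, and a new carbon-carbon double bond at C7, which now bears the isopropoxy group as a vinylic substituent. That new double bond is drawn trans, with the isopropoxy oxygen and C5 on opposite sides, and the stereocentre at C7 is gone. Gas phase, electronic energies, barriers from the reactant at its lowest located minimum; the geometries come from B3LYP-D3(BJ)/def2-SVP. The barrier of this step: 14.2 kcal/mol at M06-2X/def2-TZVP; 11.9 kcal/mol at ωB97M-V/def2-TZVP; the move, -2.3 kcal/mol. Of its class 206 steps are computed alike: for them that move has a median of -2.7 kcal/mol, and eight of ten lie between -3.1 kcal/mol and -2.3 kcal/mol: this step lies at the upper edge of that span. In eight of ten or more of these steps the class's median, added to the barrier at M06-2X/def2-TZVP, gave the barrier at ωB97M-V/def2-TZVP to within 0.4 kcal/mol: on a next step of the class computed alike allow for that much. For this step too the sum came within the allowance: 11.5 kcal/mol, 0.4 kcal/mol from its barrier at ωB97M-V/def2-TZVP.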